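Question: for `C[Si](C)(C)[C:5]1=[CH:3][CH2:1][N:9]=[N:6][CH2:4]1>>C[Si](C)(C)[C:5]([CH:3]=[CH2:1])=[CH2:4].[N:9]#[N:6]`, which bonds change between which atoms, and how high is the barrier of the step?

The reactant `C[Si](C)(C)[C:5]1=[CH:3][CH2:1][N:9]=[N:6][CH2:4]1` carries a trimethylsilyl group on C5, one end of the ring double bond C3-C5. C5 holds the silicon and C3 holds one hydrogen. Next to them, C1 and C4 are methylene carbons, and each is bonded to one atom of the double bond N6-N9: C1 to N9, C4 to N6.

As drawn, from left to right, this step is a retro-Diels-Alder loss of dinitrogen from a 3,6-dihydropyridazine to a diene.

The ring as drawn has six atoms, in the sequence C5, C3, C1, N9, N6, C4. The two nitrogens stand side by side between the two methylene carbons. The silyl group lies one bond from C4 and two bonds from C1, so the two methylene carbons differ: C4 is bonded to the carbon that bears silicon, and C1 is bonded to C3, the carbon that bears hydrogen.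

Two bonds break, C1-N9 and C4-N6, and each joins a ring carbon to a ring nitrogen. With them the ring opens at two places, and N6 and N9 become a separate molecule, `[N:9]#[N:6]`, as N6-N9 rises to a triple bond. The four carbons C1, C3, C5 and C4 stay linked in that sequence: no carbon-carbon bond forms or breaks, and the changes along this chain are changes of order. C1-C3 rises to a double bond, C5-C4 rises to a double bond, and C3-C5 drops to a single bond. No bond to silicon or to hydrogen changes. What is new in the open-chain product `[CH2:1]=[CH:3][C:5](=[CH2:4])[Si](C)(C)C` is a double bond at each end of the chain, with C1 and C4 as methylene ends and the trimethylsilyl group on C5.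

Both barriers count from the reactant at its lowest located minimum, at B3LYP-D3(BJ)/def2-SVP, with geometries and harmonic frequencies of that level, as an ideal gas at 298.15 K and 1 atm; in this class one molecule passes through the saddle point. Added here are the changes in zero-point energy and thermal enthalpy and the entropy term, which is minus the temperature times the change in entropy. This reaction's barrier: 10.5 kcal/mol in electronic energy, 8.5 kcal/mol in free energy; the correction is -2.0 kcal/mol. By itself the entropy term is -0.3 kcal/mol: on one molecule's way to the saddle point, translation and nearly all rotation stay as they were. In the 337 reactions counted for this class the median correction is -1.9 kcal/mol, four in five from -2.3 kcal/mol to -1.3 kcal/mol; here it lies inside that range. For a further reaction of the class: its electronic barrier less 1.9 kcal/mol, margin 0.6 kcal/mol: enough in at least four of five counted reactions. Here: 10.5 kcal/mol less 1.9 kcal/mol leaves 8.6 kcal/mol, against 8.5 kcal/mol computed: 0.1 kcal/mol apart, inside the margin.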